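Which of all the numbers quoted for this step is really the barrier?

Let us start with the bonds, as you can read them from the drawing. Two new bonds have to form in `O=[C:8]=[C:2](Cl)Cl.FC(F)(F)[C:6]#[CH:1]>>O=[C:8]1[C:2](Cl)(Cl)[CH:1]=[C:6]1C(F)(F)F`: C2-C1 and C8-C6. The drawing also changes at two other places: C2-C8 is double in `O=[C:8]=[C:2](Cl)Cl` and single in the product, and C6-C1 is triple in `[CH:1]#[C:6]C(F)(F)F` and double in the product. C2 carries the two chlorines, C8 carries the oxygen, C6 carries the trifluoromethyl group and C1 carries a hydrogen. The product `O=C1C(C(F)(F)F)=CC1(Cl)Cl` contains a four-membered ring.

The step drawn here, read from left to right, is a [2+2] cycloaddition of a ketene with an alkyne to a cyclobutenone.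

So what is open? How high is the saddle point between these two molecules? And when you change the kind of energy, does that height move, and in which direction?

We fix a convention to begin with: the level is ωB97M-V/def2-TZVP//B3LYP-D3(BJ)/def2-SVP in the gas phase and the energies are given in electronic energy, unless something else is named; a barrier is counted from the separated molecules. On that footing the saddle point has a barrier of 23.8 kcal/mol in electronic energy above the separated molecules at ωB97M-V/def2-TZVP//B3LYP-D3(BJ)/def2-SVP in the gas phase. This bare number is our starting place.

Now bring in the vibrations, and the step shows a barrier of 23.6 kcal/mol in electronic energy with zero-point energy above the separated molecules at ωB97M-V/def2-TZVP//B3LYP-D3(BJ)/def2-SVP in the gas phase. The next kind of energy is enthalpy, which gives a barrier of 23.5 kcal/mol in enthalpy above the separated molecules at ωB97M-V/def2-TZVP//B3LYP-D3(BJ)/def2-SVP in the gas phase. With harmonic free energy, the same saddle point has a barrier of 34.1 kcal/mol in free energy (harmonic, 1 atm) above the separated molecules at ωB97M-V/def2-TZVP//B3LYP-D3(BJ)/def2-SVP in the gas phase. You can also put that as a shift: going from electronic energy to free energy (harmonic, 1 atm) at B3LYP-D3(BJ)/def2-SVP in the gas phase raises the barrier, counted from the separated molecules, by 10.3 kcal/mol.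

There is one further choice, the treatment of the soft vibrations. In the treatment after Grimme, each vibration's entropy lies between that of a harmonic oscillator and that of a free rotor, the softer vibrations standing closer to the rotor, while zero-point energy and enthalpy stay harmonic. With that treatment the saddle point has a barrier of 35.8 kcal/mol in free energy (low modes after Grimme, 1 atm) above the separated molecules at ωB97M-V/def2-TZVP//B3LYP-D3(BJ)/def2-SVP in the gas phase.

The standard state comes next. Harmonic vibrations with the new standard state give a barrier of 32.2 kcal/mol in free energy (harmonic, 1 M) above the separated molecules at ωB97M-V/def2-TZVP//B3LYP-D3(BJ)/def2-SVP in the gas phase. The treatment after Grimme with that same standard state gives a barrier of 33.9 kcal/mol in free energy (low modes after Grimme, 1 M) above the separated molecules at ωB97M-V/def2-TZVP//B3LYP-D3(BJ)/def2-SVP in the gas phase.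

Each of these belongs to one saddle point, and that is the answer to your question: a barrier is quoted with its kind of energy, its zero, its level and its medium named.

Where does the step lead? The path ends with a reaction energy of -53.5 kcal/mol in electronic energy between the minima at the two ends of the path at ωB97M-V/def2-TZVP//B3LYP-D3(BJ)/def2-SVP in the gas phase. The calculation also holds a reaction energy of -54.2 kcal/mol in electronic energy between the minima at the two ends of the path at B3LYP-D3(BJ)/def2-SVP in the gas phase.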